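What has to happen to the bonds when `FC(F)(F)[S@:4]([CH2:7][CH:3]=[CH2:8])=[O:1]>>FC(F)(F)[S:4][O:1][CH2:8][CH:3]=[CH2:7]` runs from left to right?

Start with the two bonds that change outright: C8-O1 has to form and C7-S4 has to break. As drawn, from left to right, this step is a [2,3]-sigmatropic rearrangement of an allylic sulfoxide or selenoxide (the Mislow-Evans type).

Now take the left side atom by atom. The reactant, `[CH2:8]=[CH:3][CH2:7][S@:4](=[O:1])C(F)(F)F`, has its centre at the sulfur S4. As drawn, S4 carries three groups: the trifluoromethyl group, the oxygen O1 through a double bond, and the allyl chain through C7. That chain has three carbons. C7 is a methylene joined to S4, C3 is the middle carbon with one hydrogen, and C8 is the methylene end, joined to C3 by a double bond. S4 is drawn as a stereocentre, and no atom carries a formal charge.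

Next, follow the path from O1 to C8. It runs through S4, C7 and C3, and these five atoms are the reacting ones. At the saddle point they form a ring of five atoms. The other bonds on that path change their order in the same step, so take them in turn. C3-C7 rises to a double bond. C8-C3 drops to a single bond. S4-O1 drops to a single bond. The trifluoromethyl group stays on S4, and every hydrogen stays on its carbon.

What is new in the product, `[CH2:7]=[CH:3][CH2:8][O:1][S:4]C(F)(F)F`, is the link between O1 and C8. O1 now bridges S4 and C8, S4 bears just O1 and the trifluoromethyl group and is no stereocentre, and C7 is now the methylene end of the double bond.

In this class one molecule passes through the saddle point; level, geometries and harmonic frequencies: B3LYP-D3(BJ)/def2-SVP, gas phase; both barriers count from the reactant at its lowest located minimum. Zero-point energy is what a molecule's vibrations keep at absolute zero; a barrier takes in its change from starting point to saddle point. 10.9 kcal/mol in electronic energy, 10.4 kcal/mol with zero-point energy: a correction of -0.5 kcal/mol. Four in five of 114 counted reactions of the class show a correction from -1.0 kcal/mol to -0.5 kcal/mol, median -0.7 kcal/mol. What to try on a further reaction of the class: take off 0.7 kcal/mol, allow a margin of 0.3 kcal/mol; at least four cases in five stayed inside that. Here: 10.9 kcal/mol less 0.7 kcal/mol leaves 10.2 kcal/mol, against 10.4 kcal/mol computed: 0.2 kcal/mol apart, inside the margin.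

How often such an estimate holds was counted on some computed cases of the class; for further cases it may hold less often.

This step's electronic barrier is better taken from ωB97M-V/def2-TZVP, which on the same geometries gives 22.4 kcal/mol.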